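`C[C:5](=[CH2:6])[CH2:3][Se@:7](C)=[O:2]`

A: Start from the ring of the five reacting atoms at the saddle point, C3, C5, C6, O2 and Se7, in the step `C[C:5](=[CH2:6])[CH2:3][Se@:7](C)=[O:2]>>C[C:5]([CH2:6][O:2][Se:7]C)=[CH2:3]`.

B: What changes inside that ring?

A: C6-O2 forms and C3-Se7 breaks. C5-C3 rises to a double bond, C6-C5 drops to a single bond, and Se7-O2 drops to a single bond.

B: So O2 ends up between C6 and Se7, and the methyl group stays on selenium. What kind of step is this?

A: The step drawn here, read from left to right, is a [2,3]-sigmatropic rearrangement of an allylic sulfoxide or selenoxide (the Mislow-Evans type).

B: Where do the structures come from?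

A: The saddle point and the minima on both sides were optimised at B3LYP-D3(BJ)/def2-SVP. Each further level is a single point on those structures.

B: How high is the barrier at the level of the structures, and what do the other levels give?

A: Energies are given in electronic energy at B3LYP-D3(BJ)/def2-SVP in the gas phase and a barrier is counted from the reactant at its lowest located minimum, unless something else is named. The step carries a barrier of 11.5 kcal/mol in electronic energy above the reactant at its lowest located minimum at B3LYP-D3(BJ)/def2-SVP in the gas phase.

B: And with the basis set changed?

A: That single point yields a barrier of 11.7 kcal/mol in electronic energy above the reactant at its lowest located minimum at B3LYP-D3(BJ)/6-31G(d)//B3LYP-D3(BJ)/def2-SVP in the gas phase.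

B: Now another functional on the original basis set.

A: Here the step shows a barrier of 14.4 kcal/mol in electronic energy above the reactant at its lowest located minimum at PBE0-D3(BJ)/def2-SVP//B3LYP-D3(BJ)/def2-SVP in the gas phase.

B: And the level that differs in both functional and basis set?

A: This single point brings a barrier of 19.6 kcal/mol in electronic energy above the reactant at its lowest located minimum at ωB97M-V/def2-TZVP//B3LYP-D3(BJ)/def2-SVP in the gas phase.

B: What about the product, taking the levels in the same order?

A: The level of the structures has a reaction energy that comes to -17.8 kcal/mol in electronic energy between the reactant and the product, each at its lowest located minimum at B3LYP-D3(BJ)/def2-SVP in the gas phase. Next stands a reaction energy that comes to -17.1 kcal/mol in electronic energy between the reactant and the product, each at its lowest located minimum at B3LYP-D3(BJ)/6-31G(d)//B3LYP-D3(BJ)/def2-SVP in the gas phase. Then comes a reaction energy that comes to -17.0 kcal/mol in electronic energy between the reactant and the product, each at its lowest located minimum at PBE0-D3(BJ)/def2-SVP//B3LYP-D3(BJ)/def2-SVP in the gas phase. The final entry is a reaction energy that comes to -13.9 kcal/mol in electronic energy between the reactant and the product, each at its lowest located minimum at ωB97M-V/def2-TZVP//B3LYP-D3(BJ)/def2-SVP in the gas phase.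

B: Back to the barrier. How far does each single point lie from the value at the level of the structures?

A: Taking the basis set change to start with, from B3LYP-D3(BJ)/def2-SVP to B3LYP-D3(BJ)/6-31G(d)//B3LYP-D3(BJ)/def2-SVP the barrier, counted from the reactant at its lowest located minimum, moves by 0.2 kcal/mol: the two values count as about the same; both barriers are in electronic energy in the gas phase. For the second single point, from B3LYP-D3(BJ)/def2-SVP to PBE0-D3(BJ)/def2-SVP//B3LYP-D3(BJ)/def2-SVP the barrier, counted from the reactant at its lowest located minimum, rises by 2.9 kcal/mol; both barriers are in electronic energy in the gas phase. And for the third, from B3LYP-D3(BJ)/def2-SVP to ωB97M-V/def2-TZVP//B3LYP-D3(BJ)/def2-SVP the barrier, counted from the reactant at its lowest located minimum, rises by 8.1 kcal/mol; both barriers are in electronic energy in the gas phase.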